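In `[N-:2]=[N+:1]=[O:4].FC(F)(F)c1ccc([C:5]#[CH:3])cc1>>FC(F)(F)c1ccc(-[c:5]2[o:4][n:1][n:2][cH:3]2)cc1`, an aryl group sits on C5 and a single hydrogen on C3, and the chain of N2, N1 and O4 carries no substituent. As drawn, from left to right, this step is a 1,3-dipolar cycloaddition of nitrous oxide to an alkyne. The first reactant, `[N-:2]=[N+:1]=[O:4]`, is a neutral molecule of three atoms, drawn with double bonds at O4-N1 and N1-N2, a formal positive charge on the central atom N1 and a formal negative charge on the terminal atom N2. O4, the other terminal atom, bears no formal charge. The second reactant, `[CH:3]#[C:5]c1ccc(C(F)(F)F)cc1`, is a terminal alkyne in which C5 and C3 are joined by a triple bond. Its aryl group is a benzene ring with a trifluoromethyl group para to the attachment point of C5. The product, `FC(F)(F)c1ccc(-[c:5]2[cH:3][n:2][n:1][o:4]2)cc1`, is one molecule: a five-membered ring of one oxygen, two nitrogens and two carbons, linked to the aryl group. Two bonds are new on the product side. O4-C5 joins the oxygen end of the first reactant to the carbon that bears the aryl group, and N2-C3 joins the nitrogen end to the carbon that bears the hydrogen. No bond between two atoms of a reactant is lost outright. In the product, C5 has the aryl carbon, O4 and C3 as its neighbours, and C3 has the hydrogen, N2 and C5. The formal charges on N1 and N2 are absent from the product as drawn. The two levels differ in how the energy is computed, not in the structures: the geometries are those of B3LYP-D3(BJ)/def2-SVP; the comparison is of electronic energies in the gas phase; a reaction energy is the difference between the separate, relaxed molecules of the two sides. The reaction energy of this step is -41.3 kcal/mol at B3LYP/def2-SVP, -45.3 kcal/mol at B3LYP-D3(BJ)/def2-SVP, a shift of -4.0 kcal/mol. For this class (119 counted steps), shifts run from -6.0 kcal/mol to -3.9 kcal/mol in eight cases of ten, with a median of -4.3 kcal/mol; this step is among those counted and lies inside that span. For a further step in this class, take 4.3 kcal/mol off its reaction energy at B3LYP/def2-SVP to estimate the one at B3LYP-D3(BJ)/def2-SVP, usually to within 1.7 kcal/mol (how far that span reaches from its median); the margin tells how well the one level can stand in for the other in this class, not how accurate either is. On this step: -41.3 kcal/mol less 4.3 kcal/mol gives -45.6 kcal/mol; at B3LYP-D3(BJ)/def2-SVP the calculation gives -45.3 kcal/mol; the two values lie 0.3 kcal/mol apart, inside the margin; taken over unchanged, the value at B3LYP/def2-SVP would lie 4.0 kcal/mol from the one at B3LYP-D3(BJ)/def2-SVP.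

How often such an estimate holds was counted on some computed cases of the class; for further cases it may hold less often.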